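Let us start with what is on the board: the diene `FC(F)(F)/[CH:7]=[CH:6]/[CH:5]=[CH2:3]` and the alkyne `C[C:1]#[C:2]C#N`. The trifluoromethyl group sits on C7, one terminus of the diene, and the other terminus, C3, is a bare methylene. C5 and C6 stand between those two ends and carry only hydrogen. On the alkyne, C2 carries the cyano group and C1 carries the methyl group.

Each end of the diene can meet either end of the alkyne, and that is our fork. We draw the meta path as `FC(F)(F)/[CH:7]=[CH:6]/[CH:5]=[CH2:3].C[C:1]#[C:2]C#N>>C[C:1]1=[C:2](C#N)[CH2:3][CH:5]=[CH:6][C@@H:7]1C(F)(F)F`, where C3-C2 forms and C7-C1 forms. We draw the ortho path as `FC(F)(F)/[CH:7]=[CH:6]/[CH:5]=[CH2:3].C[C:1]#[C:2]C#N>>C[C:1]1=[C:2](C#N)[C@@H:7](C(F)(F)F)[CH:6]=[CH:5][CH2:3]1`, where C3-C1 forms and C7-C2 forms. Both products are six-membered rings. In both, C5-C6 rises to a double bond, while C3-C5 and C6-C7 each drop to a single bond. The triple bond between C1 and C2 becomes a double bond in each product.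

Now we put up the forecaster's reasoning from these structures alone. The forecaster reasoned that the trifluoromethyl group on C7 would pull density away and leave C3 with the larger share of the frontier density. It reasoned that the cyano group on C2 would leave C1 as the more electrophilic end of the alkyne. The forecaster thought that the ortho path would pair the matched ends C3 and C1. It argued that the meta path would bring the trifluoromethyl group on C7 up against the methyl group on C1. The forecaster judged that two electron-poor partners would show only a weak electronic preference. The forecaster expected that the ortho path would have the lower barrier and that the gap between the two would be narrow.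

Unless the sentence names something else, read every energy as electronic energy at ωB97M-V/def2-TZVP on geometries from B3LYP-D3(BJ)/def2-SVP in the gas phase and every barrier as measured from the separated molecules. The blind forecast that the ortho path would have the lower barrier does not hold: the barrier in electronic energy above the separated molecules at ωB97M-V/def2-TZVP//B3LYP-D3(BJ)/def2-SVP in the gas phase on the meta path, 24.3 kcal/mol, is lower than that on the ortho path, 26.3 kcal/mol. On the size of the gap, the blind forecast of 1.8 kcal/mol for the gap by which the ortho path would lie below the other, both barriers taken in electronic energy above the separated molecules at ωB97M-V/def2-TZVP//B3LYP-D3(BJ)/def2-SVP in the gas phase, came out 3.8 kcal/mol too large. In the calculation, the barrier in electronic energy above the separated molecules at ωB97M-V/def2-TZVP//B3LYP-D3(BJ)/def2-SVP in the gas phase of the meta path lies 2.0 kcal/mol below that of the ortho path. The meta path is favoured over the ortho path, of the paths computed.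

With the energies on the board, we walk up to each saddle point and ask what the new bonds look like there. The bond orders are of Wiberg's kind, in the IAO basis and the charges are IAO charges, at B3LYP-D3(BJ)/def2-SVP. We take the meta structure and compare its two forming bonds. C3-C2 at the meta transition state, 2.29 Å, is shorter than C7-C1, 2.33 Å, and at the meta transition state, C7-C1 and C3-C2 are about equally far along. Now we turn to the ortho structure and do the same. C7-C2 at the ortho transition state, 2.51 Å, is longer than C3-C1, 2.15 Å. How far along the path do the two saddle points stand? The transition state is early in both paths.

Next we write the charges beside the reacting atoms, one path at a time, and we start with the meta path. The diene ends carry a charge of -0.22 e on C3 at the meta transition state and a charge of -0.19 e on C7. The alkyne ends carry a charge of 0.04 e on C1 and a charge of -0.11 e on C2. Now we take the ortho path, with the same kinds of atoms. Its diene ends carry a charge of -0.24 e on C3 at the ortho transition state and a charge of -0.17 e on C7. Its alkyne ends carry a charge of 0.03 e on C1 and a charge of -0.10 e on C2.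

We leave the saddle points and look at the two ring compounds drawn at the start. The reaction energy in electronic energy between the separate, relaxed molecules of the two sides at ωB97M-V/def2-TZVP//B3LYP-D3(BJ)/def2-SVP in the gas phase on the ortho path, -63.3 kcal/mol, and that on the meta path, -62.9 kcal/mol, are about the same. One comparison remains for the board. The barrier in electronic energy above the separated molecules at B3LYP-D3(BJ)/def2-SVP in the gas phase on the ortho path, 20.2 kcal/mol, is higher than that on the meta path, 18.2 kcal/mol.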